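The pentafluorophenyl member: `[CH:7]#[N+:9][NH-:6].Fc1c(F)c(F)c([C:1]#[CH:2])c(F)c1F>>Fc1c(F)c(F)c(-[c:1]2[nH:6][n:9][cH:7][cH:2]2)c(F)c1F`

The 3,5-difluorophenyl member: `[CH:7]#[N+:9][NH-:6].Fc1cc(F)cc([C:1]#[CH:2])c1>>Fc1cc(F)cc(-[c:1]2[nH:6][n:9][cH:7][cH:2]2)c1`

Taken from left to right as drawn, each of the two reactions is a 1,3-dipolar cycloaddition of a nitrile imine to an alkyne.

Same in both members: the left-hand side holds the nitrile imine `[CH:7]#[N+:9][NH-:6]`, with the terminal carbon C7 triple-bonded to N9 and N9 singly bonded to N6, which carries a hydrogen. N9 bears the formal plus charge, N6 the formal minus charge. Beside it stands a terminal alkyne, with a hydrogen on C2 and an aryl ring on C1.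

On the right-hand side of each reaction, these five atoms make up a single five-membered ring, running C1, N6, N9, C7, C2 and back to C1. Two bonds are new on the right: C7-C2 and N6-C1. No link between two atoms is gone. C7-N9 and C2-C1, each drawn triple on the left, stand as double bonds of the ring on the right, and the formal charges on N9 and N6 are gone.

The one group changed is the aryl ring on C1. In the pentafluorophenyl member, fluorine occupies all five free ring positions. In the 3,5-difluorophenyl member, fluorine occupies the two positions meta to C1, and hydrogen the other three. On both sides the group sits directly on C1, an atom whose bonds change: an alkyne carbon on the left, and on the right the ring carbon bonded to N6 and C2.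

Structures are not part of the comparison: reactants and products are those of B3LYP-D3(BJ)/def2-SVP, and so are the harmonic frequencies; neither the level nor the medium changes: each number is a reaction energy at B3LYP-D3(BJ)/def2-SVP in the gas phase; for both members the reaction energy is taken between the separate, relaxed molecules of the two sides, right-hand side less left-hand side; lower means further towards the negative; at 1.0 kcal/mol or less apart, two reaction energies are too close to call; a molecule's zero-point-corrected energy takes in, beside the electronic energy, the energy that its harmonic vibrations keep at absolute zero.

The pentafluorophenyl member's reaction energy in electronic energy amounts to -112.6 kcal/mol, the 3,5-difluorophenyl member's to -110.9 kcal/mol: the pentafluorophenyl member is lower in reaction energy by 1.7 kcal/mol.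

In the zero-point-corrected energy, -105.6 kcal/mol is computed as the reaction energy of the pentafluorophenyl member, -103.9 kcal/mol as that of the 3,5-difluorophenyl member; the two differ by 1.7 kcal/mol, with the pentafluorophenyl member the lower.

The difference, the 3,5-difluorophenyl member's reaction energy less the pentafluorophenyl member's, is itself a reaction energy: that of a formal exchange, the 3,5-difluorophenyl member's reaction run forwards and the pentafluorophenyl member's run backwards.

The shifts from electronic energy to the zero-point-corrected energy are +7.0 kcal/mol (the pentafluorophenyl member) and +7.0 kcal/mol (the 3,5-difluorophenyl member); the difference is +1.7 kcal/mol both times: unchanged to the tenth.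

For 190 counted pairs from 199 reactions of the class, the median sizes are 5.9 kcal/mol for the shift of a reaction energy and 0.1 kcal/mol for the change of a difference; in eight pairs out of ten the change stays at 0.4 kcal/mol or less; of 136 pairs with a lower member in electronic energy, that member is still the lower in the zero-point-corrected energy in 135, the other one in none, and the call is too close in 1; the pairs counted for the class include this pair.

On a further pair from this class, carry the difference in electronic energy over unchanged; eight times out of ten the difference in the zero-point-corrected energy lies within 0.4 kcal/mol of that; the ranking is kept in 135 of 136 ranked pairs; for a single reaction energy the median shift is 5.9 kcal/mol: at least twice a difference's 0.1 kcal/mol; the 0.4 kcal/mol reflects how the differences scatter, not how accurate the harmonic treatment is.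

In this pair the difference is the same to the tenth at both settings, within the rule's 0.4 kcal/mol; and the pentafluorophenyl member keeps the lower reaction energy from electronic energy to the zero-point-corrected energy.

How often such an estimate holds was counted on some computed cases of the class; for further cases it may hold less often.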